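`CCCc1cc[c:2]([N:7]=[N+:5]=[N-:6])[n:8]c1`

How high is the barrier of this step, and what does that number depend on? The azide chain sits on C2 of a pyridine ring: N7 is bonded to C2, N5 stands in the middle and N6 is the terminal nitrogen. The ring nitrogen N8 is the direct neighbour of C2, and a propyl group sits on the ring carbon opposite C2. The step as drawn is `CCCc1cc[c:2]([N:7]=[N+:5]=[N-:6])[n:8]c1>>CCCc1cc[c:2]2[n:7][n:5][n:6][n:8]2c1`. One new bond forms, N8-N6, and none breaks. The product carries a five-membered ring fused to the six-membered one. As drawn, from left to right, this step is an azide-tetrazole ring closure.

From these structures the forecaster reasoned that the azide would have to swing toward N8 and bend. It reasoned that this would cost some of the conjugation between azide and ring. The forecaster argued that the lone pair on N8 would attack N6. It thought the propyl group would help only slightly. For the end of the step, the forecaster reasoned that the closed form would gain a new ring and a new bond but give up the azide's own stabilization. It also expected some cost to the pyridine ring. The forecaster expected the closed form to end below the open form.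

In what follows, energies are given in electronic energy at ωB97M-V/def2-TZVP//B3LYP-D3(BJ)/def2-SVP in the gas phase, unless something else is named, and a barrier is counted from the reactant at its lowest located minimum. The calculation finds a barrier of 20.0 kcal/mol in electronic energy above the reactant at its lowest located minimum at ωB97M-V/def2-TZVP//B3LYP-D3(BJ)/def2-SVP in the gas phase. The blind forecast of 20.0 kcal/mol for the barrier in electronic energy above the reactant at its lowest located minimum at ωB97M-V/def2-TZVP//B3LYP-D3(BJ)/def2-SVP in the gas phase came out exactly right, which counts as a hit.

Zero-point energy comes in next, and the saddle point then stands at a barrier of 19.4 kcal/mol in electronic energy with zero-point energy above the reactant at its lowest located minimum at ωB97M-V/def2-TZVP//B3LYP-D3(BJ)/def2-SVP in the gas phase. The enthalpy picture has a barrier of 18.9 kcal/mol in enthalpy above the reactant at its lowest located minimum at ωB97M-V/def2-TZVP//B3LYP-D3(BJ)/def2-SVP in the gas phase. Going from electronic energy to enthalpy at B3LYP-D3(BJ)/def2-SVP in the gas phase lowers the barrier, counted from the reactant at its lowest located minimum, by 1.1 kcal/mol.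

The free energy of activation is the free-energy difference between the saddle point and the reactant. The harmonic treatment brings a barrier of 20.3 kcal/mol in free energy (harmonic, 1 atm) above the reactant at its lowest located minimum at ωB97M-V/def2-TZVP//B3LYP-D3(BJ)/def2-SVP in the gas phase. Going from electronic energy to free energy (harmonic, 1 atm) at B3LYP-D3(BJ)/def2-SVP in the gas phase moves the barrier, counted from the reactant at its lowest located minimum, by 0.3 kcal/mol, which counts as about the same. With the low modes handled after Grimme, the calculation reports a barrier of 20.1 kcal/mol in free energy (low modes after Grimme, 1 atm) above the reactant at its lowest located minimum at ωB97M-V/def2-TZVP//B3LYP-D3(BJ)/def2-SVP in the gas phase. The other standard state brings a barrier of 20.3 kcal/mol in free energy (harmonic, 1 M) above the reactant at its lowest located minimum at ωB97M-V/def2-TZVP//B3LYP-D3(BJ)/def2-SVP in the gas phase. The low-mode treatment in that standard state brings a barrier of 20.1 kcal/mol in free energy (low modes after Grimme, 1 M) above the reactant at its lowest located minimum at ωB97M-V/def2-TZVP//B3LYP-D3(BJ)/def2-SVP in the gas phase.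

The count can also start from the path's own first minimum, which gives a barrier of 19.9 kcal/mol in electronic energy above the minimum at the reactant end of the path at ωB97M-V/def2-TZVP//B3LYP-D3(BJ)/def2-SVP in the gas phase.

The step leads to the closed form. The path has a reaction energy in electronic energy between the minima at the two ends of the path at ωB97M-V/def2-TZVP//B3LYP-D3(BJ)/def2-SVP in the gas phase that comes to -5.2 kcal/mol. The geometry method gives a reaction energy in electronic energy between the minima at the two ends of the path at B3LYP-D3(BJ)/def2-SVP in the gas phase that comes to 0.7 kcal/mol. The relaxed molecules show a reaction energy in electronic energy between the separate, relaxed molecules of the two sides at ωB97M-V/def2-TZVP//B3LYP-D3(BJ)/def2-SVP in the gas phase that comes to -5.3 kcal/mol. The blind forecast of -5.0 kcal/mol for the reaction energy in electronic energy between the separate, relaxed molecules of the two sides at ωB97M-V/def2-TZVP//B3LYP-D3(BJ)/def2-SVP in the gas phase came out 0.3 kcal/mol too high, which counts as a hit.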